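The forecaster saw the structures, the bonds that change, the level and the medium. It saw no number of the calculation. I start where it started, with the step as drawn: `C[CH2:2]/[CH:8]=[N:5]\[C:3](N)=[CH2:4]>>C[CH2:2][CH2:4][C:3](N)=[N+:5]=[CH-:8]`.

I read the left side first. C2 is the methylene carbon of an ethyl group, and it is bonded to C8. C8 is double-bonded to N5. N5 is bonded to C3. C3 carries an amino group and a double bond to the terminal carbon C4. Now the right side. C2 sits on C4, so the ethyl group has moved from one end of the chain to the other. C8 now bears a formal negative charge and N5 a formal positive charge. I fix the changes before going on. C2-C8 breaks and C2-C4 forms. C3-C4 drops to a single bond, and C3-N5 rises to a double bond.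

Now I follow the forecaster. The forecaster reasoned that an alkyl group should be a poor migrator. It thought the migrating carbon would bridge C8 and C4 only at a cost. It judged the charged product to be high in energy beside the conjugated reactant. The forecaster concluded that the step should be strongly uphill. It reasoned that the transition state should therefore resemble the product. That would make the transition state late. C2-C4 should already be fairly short there. C2-C8 should be considerably stretched and somewhat longer than C2-C4. The forecaster expected both costs to go into the barrier.

I open the calculation now. The level is ωB97M-V/def2-TZVP//B3LYP-D3(BJ)/def2-SVP in the gas phase and the energies are given in electronic energy, unless something else is named; a barrier is counted from the minimum at the reactant end of the path.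

I take the ends of the path first. The calculation gives a reaction energy of 30.8 kcal/mol in electronic energy between the minima at the two ends of the path at ωB97M-V/def2-TZVP//B3LYP-D3(BJ)/def2-SVP in the gas phase. Then I go to the top of the climb. The top stands at a 91.4 kcal/mol barrier in electronic energy above the minimum at the reactant end of the path at ωB97M-V/def2-TZVP//B3LYP-D3(BJ)/def2-SVP in the gas phase. The blind forecast of 68.0 kcal/mol for the barrier in electronic energy above the minimum at the reactant end of the path at ωB97M-V/def2-TZVP//B3LYP-D3(BJ)/def2-SVP in the gas phase came out 23.4 kcal/mol too low.

Next, the geometry, one bond at a time. I begin with the old bond, with C2-C8 measuring 1.51 Å at the reactant end of the path. Next comes C2-C8 measuring 2.30 Å at the transition state. The forecast of 2.25 Å for C2-C8 came out 0.05 Å too short, which counts as a hit.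

Now the new bond. Its reference is C2-C4 measuring 1.53 Å at the product end of the path. Against that stands C2-C4 measuring 2.14 Å at the transition state. The forecast of 2.05 Å for C2-C4 came out 0.09 Å too short, which counts as a hit.

Lengths are settled, and I need a second measure. By bond order is meant the Wiberg bond order in the IAO basis, by charge the IAO charge, at B3LYP-D3(BJ)/def2-SVP.

I go through the charges atom by atom. For C8 I read 0.07 e on C8 at the reactant end of the path and then -0.14 e on C8 at the transition state. For C2 I read -0.27 e on C2 at the reactant end of the path and then -0.24 e on C2 at the transition state. For C4 I read -0.45 e on C4 at the reactant end of the path and then -0.31 e on C4 at the transition state.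

On to the bonds themselves. The pair that forms and breaks shows a bond order of 0.49 for C2-C4 and a bond order of 0.41 for C2-C8. The other pair shows a bond order of 1.34 for C3-C4 and a bond order of 1.27 for C3-N5.

One last question remains: what does the whole path look like? Along the path the bonds change in one stage. C2-C4 has made 48% of its change in bond order at the transition state. C2-C8 has made 59% of its change in bond order. On average the two forming and breaking bonds stand at 53% of their change in bond order. The blind forecast that the transition state would be late does not hold: the transition state is central.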